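`COC(=O)C[N:6]=[N+:3]=[N-:2].CC(=O)N[CH:8]=[CH2:5]`

Two bonds have to be made, N6-C5 and N2-C8, and no atom leaves either molecule in the step `COC(=O)C[N:6]=[N+:3]=[N-:2].CC(=O)N[CH:8]=[CH2:5]>>COC(=O)C[N:6]1[N:3]=[N:2][C@@H:8](NC(C)=O)[CH2:5]1`. The azide `COC(=O)C[N:6]=[N+:3]=[N-:2]` is a chain of three nitrogen atoms, N6, N3 and N2, with a formal positive charge on N3 and a formal negative charge on N2. N6 carries the methylene group that bears the ester. In the alkene `[CH2:5]=[CH:8]NC(C)=O`, C8 carries the amide nitrogen, and C5 is the methylene end. The step drawn here, read from left to right, is a 1,3-dipolar cycloaddition of an azide to an alkene. The drawn product `COC(=O)C[N:6]1[CH2:5][C@H:8](NC(C)=O)[N:2]=[N:3]1` has a ring of five atoms, running N6, N3, N2, C8, C5 and back to N6. The ester-bearing methylene group stays on N6, and the amide nitrogen stays on C8. In the same step C5-C8 drops to a single bond, and N6-N3 drops to a single bond. The link between N3 and N2 is drawn double on both sides, and the formal charges are gone from the ring as drawn.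

Open at this stage are the place of the transition state on the path, the height of the barrier, the progress of the bond changes at that point, and the energy between the two ends of the path. For the energies in this discussion, unless something else is named, an energy here is an electronic energy at B3LYP-D3(BJ)/def2-SVP in the gas phase and a barrier is counted from the complex of the two partners. For the bonds, bond orders are Wiberg bond orders in the IAO basis.

Where on the path does the transition state lie? The transition state is reached at 44% of the stretch of the path in which the bonds change. Attention goes to the two new links, N6-C5 and N2-C8: once 44% of the stretch of the path in which the bonds change lies behind, the electronic energy at B3LYP-D3(BJ)/def2-SVP in the gas phase has come to 23.9 kcal/mol above the complex of the two partners; N6-C5 measures 2.06 Å (bond order 0.39), N2-C8 measures 2.20 Å (0.34).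

How high is the barrier? The calculation gives a 23.9 kcal/mol barrier at B3LYP-D3(BJ)/def2-SVP in the gas phase, in electronic energy, above the complex of the two partners. Beside it stands a 27.6 kcal/mol barrier at ωB97M-V/def2-TZVP//B3LYP-D3(BJ)/def2-SVP in the gas phase, in electronic energy, above the complex of the two partners.

How far have the bond changes come at the transition state? Judged by how far the bond changes have come at the transition state, 38% on average (under 40% early, over 60% late), the transition state is early; the per cent of the stretch says where it lies on the way, which is another measure. The path has a single stage.

Then the same two links, N6-C5 and N2-C8, come under review once again: once 97% of the stretch of the path in which the bonds change lies behind, the electronic energy at B3LYP-D3(BJ)/def2-SVP in the gas phase has come to 6.6 kcal/mol below the complex of the two partners; N6-C5 measures 1.52 Å (bond order 0.93), N2-C8 measures 1.66 Å (0.87). The point at 97% of that stretch is not the path's end: its energy stands 6.2 kcal/mol above the minimum at the product end of the path. In the calculation the step comes with a -12.8 kcal/mol reaction energy at B3LYP-D3(BJ)/def2-SVP in the gas phase, in electronic energy, between the minima at the two ends of the path.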